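`[CH2:4]=[CH2:5].CO[CH2:3][CH3:1]`

Start with the ring: at the saddle point six atoms close it, C3, H3, C4, C5, H1 and C1. What do the structures demand of these atoms? `[CH3:1][CH2:3]OC` has to give up two hydrogens, H3 from C3 and H1 from C1, and `[CH2:4]=[CH2:5]` has to take them up, leaving `[CH2:1]=[CH:3]OC` and `[CH3:5][CH3:4]`. So C3-H3 and C1-H1 break, H3-C4 and C5-H1 form, C3-C1 rises to a double bond, and C5-C4 drops to a single bond.

Three things have to be known. How high is the barrier of this step? What energy lies between its two sides? And how far does each number differ from level to level? The saddle point and the minima on both sides were optimised at B3LYP-D3(BJ)/def2-SVP, and every other level named below is a single point on those structures.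

What follows is electronic energy at B3LYP-D3(BJ)/def2-SVP in the gas phase wherever nothing else is named, with each barrier counted from the separated molecules. For the climb to the saddle point, the calculation finds a barrier in electronic energy above the separated molecules at B3LYP-D3(BJ)/def2-SVP in the gas phase that comes to 43.2 kcal/mol. The step as a whole has a reaction energy of -8.4 kcal/mol in electronic energy between the separate, relaxed molecules of the two sides at B3LYP-D3(BJ)/def2-SVP in the gas phase.

What does another level say of this same saddle point? Take B3LYP/def2-SVP next. Here the saddle point carries a barrier in electronic energy above the separated molecules at B3LYP/def2-SVP//B3LYP-D3(BJ)/def2-SVP in the gas phase that comes to 47.3 kcal/mol. For the two sides, this level has a reaction energy of -8.1 kcal/mol in electronic energy between the separate, relaxed molecules of the two sides at B3LYP/def2-SVP//B3LYP-D3(BJ)/def2-SVP in the gas phase. How large is the shift in the barrier? Set against B3LYP-D3(BJ)/def2-SVP, B3LYP/def2-SVP//B3LYP-D3(BJ)/def2-SVP raises the barrier, counted from the separated molecules, by 4.0 kcal/mol, both in electronic energy in the gas phase.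

One level remains, with its own functional and its own basis set. The calculation there arrives at a barrier in electronic energy above the separated molecules at M06-2X/def2-TZVP//B3LYP-D3(BJ)/def2-SVP in the gas phase that comes to 50.7 kcal/mol. The step as a whole now has a reaction energy of -7.3 kcal/mol in electronic energy between the separate, relaxed molecules of the two sides at M06-2X/def2-TZVP//B3LYP-D3(BJ)/def2-SVP in the gas phase. And the shift in the barrier at this level? Set against B3LYP-D3(BJ)/def2-SVP, M06-2X/def2-TZVP//B3LYP-D3(BJ)/def2-SVP raises the barrier, counted from the separated molecules, by 7.5 kcal/mol, both in electronic energy in the gas phase.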